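`C[N:6]=[N+:8]=[N-:3].Brc1ccc([C:7]#[CH:2])cc1`

Let us draw on the board the ring in which the bonds change, five atoms in all: N6, N8 and N3 from the azide, C7 and C2 from the alkyne. The reaction as drawn runs `C[N:6]=[N+:8]=[N-:3].Brc1ccc([C:7]#[CH:2])cc1>>C[n:6]1[n:8][n:3][c:7](-c2ccc(Br)cc2)[cH:2]1`. As drawn, from left to right, this step is a 1,3-dipolar cycloaddition of an azide to an alkyne.

Read the left side with us. N6 carries the methyl group, N8 stands in the middle of the nitrogen chain with a formal positive charge, and N3 is the terminal nitrogen with a formal negative charge. On the alkyne, C2 is the terminal carbon and bears the hydrogen, while C7 bears the bromophenyl ring. Now the right side. The ring runs from N6 through N8, N3, C7 and C2 back to N6, with the methyl group still on N6, the hydrogen still on C2 and the bromophenyl ring still on C7. Two bonds form, N6-C2 and N3-C7, and these close the ring. N6-N8, N8-N3 and C2-C7 stand on both sides of the arrow and end up in the ring. The bromine on the aryl ring plays no part in the drawn change.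

Let us fix our terms for the walk along the path: energies are given in electronic energy at B3LYP-D3(BJ)/def2-SVP in the gas phase and a barrier is counted from the complex of the two partners, unless something else is named. Bond orders are Wiberg bond orders in the IAO basis and charges are IAO charges.

We start at the reactant end and walk toward the product end. Where does the transition state lie? The transition state is reached at 30% of the stretch of the path in which the bonds change. How far have the bond changes come at that point? Judged by how far the bond changes have come at the transition state, 21% on average (under 40% early, over 60% late), the transition state is early; the per cent of the stretch says where it lies on the way, which is another measure. How high is the barrier? The computed climb comes out as a 19.9 kcal/mol barrier above the complex of the two partners, in electronic energy at B3LYP-D3(BJ)/def2-SVP in the gas phase. Right beside it stands a 23.8 kcal/mol barrier above the complex of the two partners, in electronic energy at ωB97M-V/def2-TZVP//B3LYP-D3(BJ)/def2-SVP in the gas phase. Along the path the bonds change in one stage.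

We keep our eyes on N6 and C2, and on N3 and C7. At 50% of the stretch of the path in which the bonds change, the electronic energy at B3LYP-D3(BJ)/def2-SVP in the gas phase is 13.1 kcal/mol above the complex of the two partners, with N6-C2 at 1.92 Å (bond order 0.59), N3-C7 at 2.04 Å (0.55). Then we go back to the same atoms, with N8 still between N6 and N3 in the ring. At 97% of that stretch the energy is -51.0 kcal/mol, with N6-C2 at 1.43 Å (bond order 1.19), N3-C7 at 1.47 Å (1.19). From the point at 97% of that stretch the energy has 20.0 kcal/mol yet to fall to the minimum at the product end of the path. The calculation gives a reaction energy of -71.0 kcal/mol between the minima at the two ends of the path, in electronic energy at B3LYP-D3(BJ)/def2-SVP in the gas phase.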